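You begin where the forecaster began: with the drawn structures and the list of bonds that change, and with no number of the calculation at all. Here is the reaction as it was given: `CC(C)(C)O[C@@:4](Oc1ccccc1)([NH2+:5]CCC#Cc1ccc(N2C[C@H](CO)OC2=O)cc1F)[O-:2].c1cc[nH:11][c:8](=[O:10])c1>>CC(C)(C)O[C@@:4](Oc1ccccc1)([NH:5]CCC#Cc1ccc(N2C[C@H](CO)OC2=O)cc1F)[OH:2].c1cc[n:11][c:8]([OH:10])c1`. What happens here is a proton relay via 2-pyridone which converts a zwitterionic tetrahedral adduct into the neutral one.

What can you read off the drawing? In the substrate, C4 bears a tert-butoxy oxygen, a phenoxy oxygen, the negatively charged O2 and the positively charged N5, and H5 sits on N5. In the pyridone, H11 sits on the ring nitrogen N11, and O10 is the carbonyl oxygen on C8. Two bonds form, O2-H11 and H5-O10. Two bonds break, N5-H5 and N11-H11. On the right-hand side the adduct carries no formal charges, the former H5 sits on O10, and N11 bears no hydrogen. What you cannot read off is any energy or any distance.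

So what did the forecaster make of this? The forecaster reasoned that a zwitterion with charges one carbon apart should be very unstable in the gas phase. It reasoned that neutralising both charges should release far more energy than the pyridone's change of tautomer would cost. The forecaster judged O2 to be a strong base and the ammonium at N5 to be unusually acidic. The forecaster concluded that both transfers should run downhill. It expected one concerted but asynchronous event, with the cost mainly in the reorganisation of heavy atoms. For the saddle point, the forecaster expected the shift toward the strongly basic O2 to run ahead. H11 should sit mostly on O2, short of a normal hydroxyl length. H5 should be only moderately stretched from N5.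

You now have three things to check: the barrier and two distances. Behind both geometries and energies stands the neural network potential OrbMol v2. Barriers count from the path's first minimum, as gas-phase free energy (Grimme's treatment of low modes, at 298 K and 1 atm); in that minimum the molecules lie together as a single complex.

How high is the climb? The computation shows a 2.1 kcal/mol barrier for this step. The blind forecast of 3.0 kcal/mol for the barrier came out 0.9 kcal/mol too high. The barrier counts from one arrangement and conformer of the partners, and a lower one is not ruled out.

Where does H11 sit? In the reactant you find N11-H11 of length 1.04 Å at the reactant end of the path. At the saddle point the optimised structure has N11-H11 measuring 1.36 Å at the transition state and an O2-H11 distance of 1.15 Å at the transition state. The guess of 1.12 Å for O2-H11 ended up 0.03 Å too short.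

The Wiberg bond orders were taken from GFN2-xTB. In those terms the same pair carries a bond order of 0.52 for O2-H11 in the transition state and a bond order of 0.35 for N11-H11. Two heavy-atom bonds belong beside them, with a bond order of 1.12 for C4-O2 and a bond order of 1.36 for O10-C8. In the product, the former H11 belongs to O2, with O2-H11 of length 0.99 Å at the product end of the path.

Now for H5. In the reactant it sits on N5, with an N5-H5 separation of 1.05 Å at the reactant end of the path. In the product it sits on O10, with H5-O10 of length 1.00 Å at the path's end. And between those two pictures? The transition state has a bond order of 0.63 for N5-H5 at the transition state and a bond order of 0.26 for H5-O10. Its distances are an H5-O10 distance of 1.39 Å at the transition state and an N5-H5 distance of 1.14 Å in the transition structure. The guess of 1.15 Å for N5-H5 came out 0.01 Å too long. The potential approximates ωB97M-V/def2-TZVPD. The energy of the saddle point was lowered by three tenths of a kcal/mol, to match DFT on similar steps.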